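On the board we have `CC(C)/[CH:8]=[S+:2]/[O-:6].C[C:7](C(F)(F)F)=[CH2:9]>>CC(C)[C@H:8]1[S:2][O:6][CH2:9][C@@:7]1(C)C(F)(F)F`. C8 carries an isopropyl group and one hydrogen, and it is double-bonded to S2, which holds O6. In the alkene, C7 carries a methyl group and a trifluoromethyl group, and C9 is a bare methylene end. The step drawn here, read from left to right, is a 1,3-dipolar cycloaddition of a sulfine (a thiocarbonyl oxide) to an alkene. C8-C7 and O6-C9 are the new bonds. C8-S2 drops to a single bond, and C7-C9 drops to a single bond. The product ring has five atoms: C8, S2, O6, C9 and C7, with C7 as a quaternary carbon.

What should we look for from these structures alone? The forecaster reasoned that the substituents at C7 and C8 would push the barrier above that of a simple terminal alkene. It reasoned that the trifluoromethyl group would draw density from the alkene and help the carbon end of the dipole attack C7, though it probably mistook the activated site, since that group usually makes the far carbon, C9, the electrophilic one. The forecaster concluded that the barrier should be that of a moderately activated but heavily substituted addition. For the whole step, the forecaster reasoned that two new single bonds in place of two pi bonds should pay strongly. It argued that the weak sulfur-oxygen single bond, the lost charge delocalization of the sulfine and the quaternary centre should all take some of that back. One would expect a clearly exothermic step that stops short of a deep one.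

Now to the calculation. Unless something else is named, an energy here is an electronic energy at ωB97M-V/def2-TZVP on geometries from B3LYP-D3(BJ)/def2-SVP in the gas phase, and a barrier is counted from the separated molecules. How high is the saddle point? We start from a 21.0 kcal/mol barrier in electronic energy above the separated molecules at ωB97M-V/def2-TZVP//B3LYP-D3(BJ)/def2-SVP in the gas phase. The blind forecast of 22.0 kcal/mol for the barrier in electronic energy above the separated molecules at ωB97M-V/def2-TZVP//B3LYP-D3(BJ)/def2-SVP in the gas phase came out 1.0 kcal/mol too high, which counts as a hit.

Zero-point energy is the vibrational energy that a molecule keeps even in its lowest state, and a bare electronic energy leaves it out. With it included, the saddle point has a 22.4 kcal/mol barrier in electronic energy with zero-point energy above the separated molecules at ωB97M-V/def2-TZVP//B3LYP-D3(BJ)/def2-SVP in the gas phase. Enthalpy brings a 21.7 kcal/mol barrier in enthalpy above the separated molecules at ωB97M-V/def2-TZVP//B3LYP-D3(BJ)/def2-SVP in the gas phase. Free energy comes next, with a 36.5 kcal/mol barrier in free energy (harmonic, 1 atm) above the separated molecules at ωB97M-V/def2-TZVP//B3LYP-D3(BJ)/def2-SVP in the gas phase. The treatment of the low modes then gives a 36.8 kcal/mol barrier in free energy (low modes after Grimme, 1 atm) above the separated molecules at ωB97M-V/def2-TZVP//B3LYP-D3(BJ)/def2-SVP in the gas phase. A change of standard state gives a 34.9 kcal/mol barrier in free energy (low modes after Grimme, 1 M) above the separated molecules at ωB97M-V/def2-TZVP//B3LYP-D3(BJ)/def2-SVP in the gas phase. The harmonic counterpart is a 34.6 kcal/mol barrier in free energy (harmonic, 1 M) above the separated molecules at ωB97M-V/def2-TZVP//B3LYP-D3(BJ)/def2-SVP in the gas phase.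

So far we have counted from the separated molecules. With the other zero, the saddle point has a 25.3 kcal/mol barrier in electronic energy above the complex of the two partners at ωB97M-V/def2-TZVP//B3LYP-D3(BJ)/def2-SVP in the gas phase. The same zero gives a 28.3 kcal/mol barrier in free energy (low modes after Grimme, 1 atm) above the complex of the two partners at ωB97M-V/def2-TZVP//B3LYP-D3(BJ)/def2-SVP in the gas phase.

Where does the step lead? The step leads to a reaction energy in electronic energy between the separate, relaxed molecules of the two sides at ωB97M-V/def2-TZVP//B3LYP-D3(BJ)/def2-SVP in the gas phase that comes to -30.8 kcal/mol. The blind forecast of -24.0 kcal/mol for the reaction energy in electronic energy between the separate, relaxed molecules of the two sides at ωB97M-V/def2-TZVP//B3LYP-D3(BJ)/def2-SVP in the gas phase came out 6.8 kcal/mol too high. The path brings a reaction energy in electronic energy between the minima at the two ends of the path at ωB97M-V/def2-TZVP//B3LYP-D3(BJ)/def2-SVP in the gas phase that comes to -24.6 kcal/mol. We also note a reaction energy in electronic energy between the minima at the two ends of the path at B3LYP-D3(BJ)/def2-SVP in the gas phase that comes to -30.2 kcal/mol.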